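The forecaster saw the two drawn molecules, the products, the list of bonds that change, and the method that was to be applied. It saw no energy, no length and no bond order from the calculation.

What do the structures say? Partner A is `C[CH2:1][CH2:5]N`, which bears C1, H5, C5 and H1, and partner B is `[CH2:9]=[C:4](C)C`, which bears C4 and C9. The whole step is `C[C:4](C)=[CH2:9].C[CH2:1][CH2:5]N>>C/[CH:1]=[CH:5]\N.C[CH:4](C)[CH3:9]`. C5 carries the amino group and H5, its neighbour C1 carries H1. C4 is the alkene carbon with two methyl groups, and C9 is the methylene end. H5-C5 breaks and C4-H5 forms. H1-C1 breaks and C9-H1 forms. C5-C1 rises to a double bond, while C4-C9 drops to a single bond. At the transition state the reacting atoms form a ring of six.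

How high should the barrier be? The forecaster reasoned that two bonds to hydrogen have to be given up and two made within one cyclic arrangement between carbon centres. It expected such a transfer of a pair of hydrogens to be hard. The forecaster thought that the nitrogen on C5 would help H5 to leave toward C4, and that the two methyl groups would steady any partial charge arising on C4. It also expected the lone pair on nitrogen to steady the growing double bond, so that the two sides should lie close in energy. These aids were expected to ease the climb somewhat.

Where should the transition state lie, and what should it look like? The forecaster argued that products and reactants of like stability would push the saddle point to neither side, so it guessed a central one. For H1 it pictured a place roughly midway between C1 and C9, and it expected the new contact to C9 to be the more stretched of the two.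

Now the energy. As a convention, unless something else is named, an energy here is an electronic energy at ωB97M-V/def2-TZVP on geometries from B3LYP-D3(BJ)/def2-SVP in the gas phase, and a barrier is counted from the separated molecules. For this hydrogen transfer the calculation finds a barrier of 52.6 kcal/mol in electronic energy above the separated molecules at ωB97M-V/def2-TZVP//B3LYP-D3(BJ)/def2-SVP in the gas phase. On that height, the blind forecast of 52.0 kcal/mol for the barrier in electronic energy above the separated molecules at ωB97M-V/def2-TZVP//B3LYP-D3(BJ)/def2-SVP in the gas phase was 0.6 kcal/mol too low, which counts as a hit. The two sides are separated by a reaction energy of -4.5 kcal/mol in electronic energy between the separate, relaxed molecules of the two sides at ωB97M-V/def2-TZVP//B3LYP-D3(BJ)/def2-SVP in the gas phase. At this level the step runs further downhill than the forecast of two sides close in energy suggested.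

What of H1 on its way across? The optimised saddle point has C9-H1 measuring 1.49 Å at the transition state. The forecast of 1.45 Å for C9-H1 was 0.04 Å too short, which counts as a hit. On the side that H1 leaves, the same structure shows H1-C1 measuring 1.30 Å. For this bond, the forecast of 1.35 Å for H1-C1 was 0.05 Å too long, which counts as a hit.

The other hydrogen, H5, can be placed in the same structure, where H5-C5 at the transition state, 1.44 Å, is longer than H1-C1, 1.30 Å and C4-H5 at the transition state, 1.31 Å, is shorter than C9-H1, 1.49 Å.

How far have the bonds come? A word on terms: by bond order is meant the Wiberg bond order in the IAO basis, by charge the IAO charge, at B3LYP-D3(BJ)/def2-SVP. In these terms, C4-H5 stands at 55% of its change in bond order at the transition state, and C9-H1 stands at 40% of its change in bond order. Over the whole ring, the four forming and breaking bonds have made 48% of their change in bond order on average. As to the position of the saddle point, the blind forecast that the transition state would be central holds: the transition state is central.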